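The step is drawn as `COc1ccc([C@:2]2([N+:8](=[O:3])[O-:9])CC[CH2:6]2)cc1>>COc1ccc([C:2]2=[CH:6]CC2)cc1.[N:8](=[O:3])[OH:9]`. On the left, C2 is a carbon of a four-membered ring and carries two groups: the nitro group, bound through N8, and a para-methoxyphenyl ring. C6 is the ring neighbour of C2, a methylene carbon, and H6 is one of its two hydrogens. O9 is the nitro oxygen with the formal negative charge; O3 is the oxygen drawn double to the positively charged N8. On the right stands `COc1ccc([C:2]2=[CH:6]CC2)cc1`, a four-membered ring with a double bond between C2 and C6 and the aryl group on C2. Beside it stands `[O:3]=[N:8][OH:9]`, in which N8 keeps both oxygens and the former H6 sits on O9.

The step drawn here, read from left to right, is a five-centre loss of nitrous acid from a nitroalkane.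

What must change can be read from the drawing. One bond forms, H6-O9, and two break, H6-C6 and C2-N8. C6-C2 rises to a double bond. The two breaking bonds stand on neighbouring ring carbons, and the new bond joins H6 to an oxygen of the group on C2. The methoxy group, the aryl ring and the other two ring carbons stand in none of the bonds named here.

From the drawing alone, the sequence of these bonds and the height of the climb stay open, and the path has to be walked. What follows is electronic energy at B3LYP-D3(BJ)/def2-SVP in the gas phase, with each barrier counted from the minimum at the reactant end of the path, wherever nothing else is named. By bond order is meant the Wiberg bond order in the IAO basis, by charge the IAO charge.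

The atoms to watch are H6, with O9 and C6 on either side of it, and C2 with N8: the point at 24% of the stretch of the path in which the bonds change has an electronic energy at B3LYP-D3(BJ)/def2-SVP in the gas phase of 17.1 kcal/mol above the minimum at the reactant end of the path, with 2.13 Å for H6-O9 (bond order 0.02), 1.10 Å for H6-C6 (0.92), 1.97 Å for C2-N8 (0.53).

Do the three bonds change together, or one after the other? Along the path H6-C6 lags behind C2-N8, and along the path H6-C6 and H6-O9 change together. C2-N8 reaches half of its change at 44% of the stretch of the path in which the bonds change; H6-C6 reaches half of its change at 84% of that stretch; H6-O9 reaches half of its change at 85% of that stretch.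

Where on this stretch does the transition state lie? The transition state lies at 84% of that stretch, and judged by how far the bond changes have come, the transition state is late.

How high is the climb to it? The calculation finds a barrier that comes to 41.2 kcal/mol in electronic energy above the minimum at the reactant end of the path at B3LYP-D3(BJ)/def2-SVP in the gas phase. Beside it stands a barrier that comes to 45.6 kcal/mol in electronic energy above the minimum at the reactant end of the path at ωB97M-V/def2-TZVP//B3LYP-D3(BJ)/def2-SVP in the gas phase.

And how do the three drawn bonds stand against one another at that saddle point? C2-N8 is further along than H6-C6 at the transition state, at the transition state, H6-O9 is less advanced than C2-N8, and H6-C6 and H6-O9 are about equally far along at the transition state. The path runs in one stage.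

Then the atoms to watch are again H6 and N8: the point at 100% of the stretch of the path in which the bonds change has an electronic energy at B3LYP-D3(BJ)/def2-SVP in the gas phase of 28.6 kcal/mol above the minimum at the reactant end of the path, with 0.99 Å for H6-O9 (bond order 0.74), 1.76 Å for H6-C6 (0.09), 2.51 Å for C2-N8 (0.03).

The point at 100% of that stretch is not the path's end: its energy stands 10.7 kcal/mol above the minimum at the product end of the path. The reaction comes with a 17.9 kcal/mol reaction energy in electronic energy between the minima at the two ends of the path at B3LYP-D3(BJ)/def2-SVP in the gas phase.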